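`COC[CH2:9][OH:5].C[CH:3]=[O:4]`

Reading the drawing the way one reads a scheme at the bench: C9 carries the hydroxyl group O5-H5, the hydrogen H9 and a methoxymethyl group, while C3 is a carbonyl carbon with a methyl group and its own hydrogen, double-bonded to O4. The reaction as drawn is `COC[CH2:9][OH:5].C[CH:3]=[O:4]>>COC[CH:9]=[O:5].C[CH2:3][OH:4]`. As drawn, from left to right, this step is an uncatalysed transfer of two hydrogens from an alcohol to a carbonyl group. On the left, H9 sits on C9 and H5 sits on O5. On the right, the former H9 sits on C3 and the former H5 sits on O4. So H9-C9 and O5-H5 break, H9-C3 and H5-O4 form, C9-O5 rises to a double bond and C3-O4 drops to a single bond.

The forecaster reasoned that both sides paired a primary alcohol with a simple aldehyde. It expected the energy to stay close to level across the step, so the transition state should sit centrally. The forecaster argued that moving H9 from C9 to C3 with no catalyst would be costly, since H9-C9 would have to stretch while the carbonyl pi bond opened. It judged the shift of H5 between the two oxygens to be cheap, so O5-H5 should loosen first, with H9-C9 lagging. It expected a single passage over one transition state with no intermediate.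

Now to the calculation. Energies are given in electronic energy at B3LYP-D3(BJ)/def2-SVP in the gas phase, unless something else is named, and a barrier is counted from the complex of the two partners. Also, by bond order is meant the Wiberg bond order in the IAO basis.

Watching H9 between C9 and C3 and H5 between O5 and O4, at 4% of the stretch of the path in which the bonds change the electronic energy at B3LYP-D3(BJ)/def2-SVP in the gas phase is 12.2 kcal/mol above the complex of the two partners, with H9-C3 at 1.86 Å (bond order 0.06), H5-O4 at 1.62 Å (0.11), H9-C9 at 1.11 Å (0.87), O5-H5 at 0.98 Å (0.76).

Where does the transition state lie? The transition state comes at 49% of the stretch of the path in which the bonds change. The blind forecast that the transition state would be central holds: judged by how far the bond changes have come at the transition state, 50% on average (under 40% early, over 60% late), the transition state is central; the per cent of the stretch says where it lies on the way, which is another measure.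

Do the bonds move together or one after the other? At the transition state, H9-C3, H5-O4, H9-C9 and O5-H5 are about equally far along. For the two bonds that break, H9-C9 reaches half of its change at 49% of the stretch of the path in which the bonds change, and O5-H5 reaches half of its change at 49% of that stretch. Concerning the sequence, the blind forecast that O5-H5 would change before H9-C9 along the path stays open: the calculation does not settle it. As for the shape of the path, the forecast that the path would run in one stage holds: the path runs in one stage.

How high is the pass? With a second method, the climb comes out as a 35.2 kcal/mol barrier in electronic energy above the complex of the two partners at ωB97M-V/def2-TZVP//B3LYP-D3(BJ)/def2-SVP in the gas phase. The path's own figure is a 30.5 kcal/mol barrier in electronic energy above the complex of the two partners at B3LYP-D3(BJ)/def2-SVP in the gas phase. The blind forecast of 41.0 kcal/mol for the barrier in electronic energy above the complex of the two partners at B3LYP-D3(BJ)/def2-SVP in the gas phase was 10.5 kcal/mol too high.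

Beyond the transition state, H9 and H5 are the atoms to watch again, and at 76% of the stretch of the path in which the bonds change the electronic energy at B3LYP-D3(BJ)/def2-SVP in the gas phase is 18.7 kcal/mol above the complex of the two partners, with H9-C3 at 1.12 Å (bond order 0.81), H5-O4 at 0.98 Å (0.73), H9-C9 at 1.67 Å (0.12), O5-H5 at 1.52 Å (0.14).

The point at 76% of that stretch is not the path's end: its energy stands 16.4 kcal/mol above the minimum at the product end of the path. The calculation finds a reaction energy in electronic energy between the minima at the two ends of the path at B3LYP-D3(BJ)/def2-SVP in the gas phase that comes to 2.3 kcal/mol.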